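`C[c:2]1[n:6][n:5][cH:11][n:4][n:7]1.C1CC1[CH:8]=[CH2:9]>>C[C@@:2]12[N:6]=[N:5][C@@H:11]([N:4]=[N:7]1)[CH2:9][C@H:8]2C1CC1`

`C[c:2]1[n:6][n:5][cH:11][n:4][n:7]1.C[Se][CH:8]=[CH2:9]>>C[Se][C@H:8]1[C@@:2]2(C)[N:6]=[N:5][C@H:11]([N:4]=[N:7]2)[CH2:9]1`

The pair shown is made of two reactions of a single class: each time, from left to right as drawn, a Diels-Alder reaction of an azine with an alkene or allene.

The two reactions differ in one group on C8: the cyclopropyl member has a cyclopropyl group there, attached through a ring carbon, and the methylseleno member has a methylseleno group, attached through selenium. The left-hand side of each member holds two molecules, and one of them is common to both: an azine, a six-membered ring of four nitrogen atoms and two carbon atoms. In this azine, C2 bears a methyl group and C11 a hydrogen. The other molecule is the alkene, whose double bond C8-C9 ends in the methylene carbon C9. The right-hand side of each member is one bicyclic molecule, in which C2 and C11 are linked by three bridges: N6 and N5, N7 and N4, C8 and C9. Two bonds form, C2-C8 and C11-C9. C8-C9 drops to a single bond. N6-N5 and N7-N4 each rise to a double bond, while C2-N6, C2-N7, N5-C11 and N4-C11 each drop to a single bond. The changed group stands on C8 on both sides: on the left-hand side on a carbon of the double bond, on the right-hand side on a ring carbon bonded to C2 and C9. It therefore sits directly on an atom whose bonds change.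

The four reaction energies are electronic energies, computed for the gas phase; either member's reaction energy is a difference between the separate, relaxed molecules of the two sides: right-hand side less left-hand side; at neither level is a structure relaxed again: reactants and products stand as optimised at B3LYP-D3(BJ)/def2-SVP; which member has the lower, that is the more negative, reaction energy is said only for differences above 1.0 kcal/mol.

The cyclopropyl member has a reaction energy of -23.3 kcal/mol at M06-2X/def2-TZVP, the methylseleno member one of -22.1 kcal/mol: the cyclopropyl member is lower in reaction energy by 1.2 kcal/mol.

At ωB97M-V/def2-TZVP the cyclopropyl member shows a reaction energy of -25.9 kcal/mol, the methylseleno member one of -24.9 kcal/mol: too close to call, the difference being 1.0 kcal/mol.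

On paper, the methylseleno member's reaction forwards and the cyclopropyl member's backwards add up to an exchange, whose energy is the methylseleno member's reaction energy less the cyclopropyl member's.

As the level changes, the cyclopropyl member's reaction energy shifts by -2.6 kcal/mol, the methylseleno member's by -2.8 kcal/mol; that takes the difference from +1.2 kcal/mol to +1.0 kcal/mol: a change of 0.2 kcal/mol.

In this class, where 319 pairs of 277 reactions are counted, one reaction energy shifts by 2.9 kcal/mol and a pair's difference by 0.3 kcal/mol (median sizes); in eight pairs out of ten the difference changes by 0.7 kcal/mol at most; a lower member can be named at M06-2X/def2-TZVP in 234 pairs: at ωB97M-V/def2-TZVP the same member is lower in 206, the other in none, and the call is too close in 28; this pair is one of the pairs counted for the class.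

If a further pair from the class is to be judged, the difference at ωB97M-V/def2-TZVP can be put equal to the one at M06-2X/def2-TZVP, a rule that is off by 0.7 kcal/mol or less eight times out of ten; the ranking is kept in 206 of 234 ranked pairs; for a single reaction energy the median shift is 2.9 kcal/mol: at least twice a difference's 0.3 kcal/mol; agreement between the two settings is counted; the accuracy of either level is a separate matter.

In this pair the difference changes by 0.2 kcal/mol, within the rule's 0.7 kcal/mol; the cyclopropyl member lies lower at M06-2X/def2-TZVP, while at ωB97M-V/def2-TZVP no lower member can be named.

How often such an estimate holds was counted on some computed cases of the class; for further cases it may hold less often.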